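`CC(C)C[C:7]#[N+:5][S-:6].FC(F)(F)[C:3]#[CH:2]`

Before I trust a barrier, I look at what hangs on the atoms that have to react. In the sulfur-containing molecule, C7 carries an isobutyl group and is triple-bonded to N5. N5 bears the positive charge and is bonded to S6, which bears the negative charge. In the alkyne, C3 carries the trifluoromethyl group and C2 carries a hydrogen. The reaction as drawn is `CC(C)C[C:7]#[N+:5][S-:6].FC(F)(F)[C:3]#[CH:2]>>CC(C)C[c:7]1[n:5][s:6][c:3](C(F)(F)F)[cH:2]1`.

As drawn, from left to right, this step is a 1,3-dipolar cycloaddition of a nitrile sulfide to an alkyne.

Reading the labels across the arrow, C7-C2 forms and S6-C3 forms. C7-N5 and C2-C3 are drawn as triple bonds on the left and are ring bonds on the right. The trifluoromethyl group ends up on the carbon bonded to sulfur, and the isobutyl group on the carbon bonded to nitrogen. The product is a five-membered ring with sulfur and nitrogen bonded to each other.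

What does it cost to bring these two molecules over the saddle point? One saddle point can carry several correct numbers, so I want to know which one I am reading. For everything that comes next, the level is ωB97M-V/def2-TZVP//B3LYP-D3(BJ)/def2-SVP in the gas phase and the energies are given in electronic energy, unless something else is named; a barrier is counted from the separated molecules. For this pair, the calculation finds a barrier in electronic energy above the separated molecules at ωB97M-V/def2-TZVP//B3LYP-D3(BJ)/def2-SVP in the gas phase that comes to 8.0 kcal/mol.

Now I leave the structures alone and ask what happens to that number when only the energy method changes. How far apart do the methods sit for this one saddle point? With the saddle point and the minima on both sides kept as optimised at B3LYP-D3(BJ)/def2-SVP, the barrier in electronic energy above the separated molecules in the gas phase comes to 3.9 kcal/mol at B3LYP-D3(BJ)/def2-SVP, 3.5 kcal/mol at PBE0-D3(BJ)/def2-SVP, 5.4 kcal/mol at PBE0-D3(BJ)/def2-TZVP, 10.2 kcal/mol at ωB97X-D/def2-TZVP and 8.0 kcal/mol at ωB97M-V/def2-TZVP.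

Each of these can be set against the method that produced the geometries, one comparison at a time. Going from B3LYP-D3(BJ)/def2-SVP to PBE0-D3(BJ)/def2-SVP//B3LYP-D3(BJ)/def2-SVP, in electronic energy in the gas phase, moves the barrier, counted from the separated molecules, by 0.4 kcal/mol, which counts as about the same. The next comparison adds the basis set change: going from B3LYP-D3(BJ)/def2-SVP to PBE0-D3(BJ)/def2-TZVP//B3LYP-D3(BJ)/def2-SVP, in electronic energy in the gas phase, raises the barrier, counted from the separated molecules, by 1.5 kcal/mol. The third comparison brings in a different functional: going from B3LYP-D3(BJ)/def2-SVP to ωB97X-D/def2-TZVP//B3LYP-D3(BJ)/def2-SVP, in electronic energy in the gas phase, raises the barrier, counted from the separated molecules, by 6.3 kcal/mol.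

I keep those three apart in my notes, each with its own method beside it. Where does the step lead once the ring has closed?

The calculation arrives at a -81.4 kcal/mol reaction energy in electronic energy between the minima at the two ends of the path at B3LYP-D3(BJ)/def2-SVP in the gas phase.

It also gives a -88.0 kcal/mol reaction energy in electronic energy between the minima at the two ends of the path at ωB97M-V/def2-TZVP//B3LYP-D3(BJ)/def2-SVP in the gas phase.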